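Student: How high is the barrier for `C[CH2:7][C:4]1([N+:9](=[O:2])[O-:5])CCCCC1>>C[CH:7]=[C:4]1CCCCC1.[N:9](=[O:2])[OH:5]`, and how far does that number differ from one level of theory to another?

Tutor: Start with the bonds. H7-O5 forms, H7-C7 breaks and C4-N9 breaks. C7-C4 rises to a double bond. Now read the atoms off the left side. C4 is a member of a six-membered carbon ring, and it carries the nitro group through N9. O2 and O5 are the two oxygens of that group. C7 is the neighbouring chain carbon, it bears a methyl group, and H7 sits on it. So H7 has to pass from C7 to O5, and the nitro group has to leave C4.

As drawn, from left to right, this step is a five-centre loss of nitrous acid from a nitroalkane.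

The right side is two separate molecules. One is `C[CH:7]=[C:4]1CCCCC1`, which keeps the six-membered ring. The other is `[O:2]=[N:9][OH:5]`, which holds N9, O2, O5 and H7.

The saddle point of this step and the minima on both sides were optimised at B3LYP-D3(BJ)/def2-SVP. Every other level you meet here is a single point on those geometries. Two questions are open. How high does the saddle point stand, and how far does that number differ from level to level? The energy between the two sides poses the same pair of questions.

Let us put energies on it: here the level is B3LYP-D3(BJ)/def2-SVP in the gas phase, energies are told in electronic energy and a barrier is measured from the reactant at its lowest located minimum, save where something else is named. On that footing the step has a 41.7 kcal/mol barrier above the reactant at its lowest located minimum, in electronic energy at B3LYP-D3(BJ)/def2-SVP in the gas phase. Beside it stands a reaction energy that comes to 28.2 kcal/mol between the separate, relaxed molecules of the two sides, in electronic energy at B3LYP-D3(BJ)/def2-SVP in the gas phase.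

Now the single points. One functional name comes with two basis sets, so take that pair in turn. The first of the pair brings a 45.3 kcal/mol barrier above the reactant at its lowest located minimum, in electronic energy at PBE0-D3(BJ)/def2-SVP//B3LYP-D3(BJ)/def2-SVP in the gas phase. With it goes a reaction energy that comes to 33.2 kcal/mol between the separate, relaxed molecules of the two sides, in electronic energy at PBE0-D3(BJ)/def2-SVP//B3LYP-D3(BJ)/def2-SVP in the gas phase. In electronic energy in the gas phase, the change from B3LYP-D3(BJ)/def2-SVP to PBE0-D3(BJ)/def2-SVP//B3LYP-D3(BJ)/def2-SVP raises the barrier, counted from the reactant at its lowest located minimum, by 3.6 kcal/mol.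

The second of the pair brings a 43.2 kcal/mol barrier above the reactant at its lowest located minimum, in electronic energy at PBE0-D3(BJ)/def2-TZVP//B3LYP-D3(BJ)/def2-SVP in the gas phase. With it goes a reaction energy that comes to 26.5 kcal/mol between the separate, relaxed molecules of the two sides, in electronic energy at PBE0-D3(BJ)/def2-TZVP//B3LYP-D3(BJ)/def2-SVP in the gas phase. In electronic energy in the gas phase, the change from B3LYP-D3(BJ)/def2-SVP to PBE0-D3(BJ)/def2-TZVP//B3LYP-D3(BJ)/def2-SVP raises the barrier, counted from the reactant at its lowest located minimum, by 1.5 kcal/mol.

Two levels with other names remain. One of them brings a 44.9 kcal/mol barrier above the reactant at its lowest located minimum, in electronic energy at ωB97X-D/6-311+G(d,p)//B3LYP-D3(BJ)/def2-SVP in the gas phase. With it goes a reaction energy that comes to 26.4 kcal/mol between the separate, relaxed molecules of the two sides, in electronic energy at ωB97X-D/6-311+G(d,p)//B3LYP-D3(BJ)/def2-SVP in the gas phase. In electronic energy in the gas phase, the change from B3LYP-D3(BJ)/def2-SVP to ωB97X-D/6-311+G(d,p)//B3LYP-D3(BJ)/def2-SVP raises the barrier, counted from the reactant at its lowest located minimum, by 3.2 kcal/mol.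

The remaining level brings a 47.1 kcal/mol barrier above the reactant at its lowest located minimum, in electronic energy at M06-2X/def2-TZVP//B3LYP-D3(BJ)/def2-SVP in the gas phase. With it goes a reaction energy that comes to 23.9 kcal/mol between the separate, relaxed molecules of the two sides, in electronic energy at M06-2X/def2-TZVP//B3LYP-D3(BJ)/def2-SVP in the gas phase. In electronic energy in the gas phase, the change from B3LYP-D3(BJ)/def2-SVP to M06-2X/def2-TZVP//B3LYP-D3(BJ)/def2-SVP raises the barrier, counted from the reactant at its lowest located minimum, by 5.4 kcal/mol.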